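`C[CH:7]=[O:2].N=[C:4]=[O:9]`

Question: what does replacing the methyl group on C7 by a hydroxy group do to the four-membered ring closure between a carbonyl compound and `N=C=O`?

What stays the same is the set of reacting atoms and the partner `N=[C:4]=[O:9]`. In both reactions the carbonyl carbon C7 and its oxygen O2 meet the carbon C4 and the oxygen O9 of that partner. C7-O9 forms and O2-C4 forms, and a ring of four atoms closes. C7-O2 drops to a single bond, and C4-O9 drops to a single bond as well. The imine nitrogen on C4 remains outside the ring.

What changes is the carbonyl partner: `CC=O` in the methyl member, `O=CO` in the hydroxy member. The whole reactions are `C[CH:7]=[O:2].N=[C:4]=[O:9]>>C[CH:7]1[O:9][C:4](=N)[O:2]1` and `O[CH:7]=[O:2].N=[C:4]=[O:9]>>N=[C:4]1[O:9][CH:7](O)[O:2]1`. The varied group sits directly on C7, an atom that takes on a new bond to O9. Three things are open. How high is each barrier? How far has each new bond come at the transition state? Where does the charge sit on the reacting atoms?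

For the convention, energies are given in electronic energy at ωB97M-V/def2-TZVP//B3LYP-D3(BJ)/def2-SVP in the gas phase, unless something else is named, and a barrier is counted from the complex of the two partners. The calculation finds that going from the methyl member to the hydroxy member raises the barrier in electronic energy above the complex of the two partners at ωB97M-V/def2-TZVP//B3LYP-D3(BJ)/def2-SVP in the gas phase by 2.1 kcal/mol, from 47.8 kcal/mol to 49.9 kcal/mol.

Now the two transition states, for which by bond order is meant the Wiberg bond order in the IAO basis, by charge the IAO charge, at B3LYP-D3(BJ)/def2-SVP. As to their place on the path, the transition state is central in both members. The group stands on C7. The bond to ask about next is C7-O9, along with the atoms that carry no varied group: the calculation finds that the two members are about the same in the share of its change in bond order that C7-O9 has made, the charge on O2 and the charge on C4, all at the transition state.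

And the charge on C7 itself? According to the calculation, the charge on C7 at the transition state of the hydroxy member, 0.48 e, is more positive than that at the transition state of the methyl member, 0.35 e. Its new neighbour is O9, and there the charge on O9 at the transition state of the methyl member, -0.43 e, is more positive than that at the transition state of the hydroxy member, -0.46 e.

The other new bond, O2-C4, lies across the ring from the varied group. Within the methyl member, C7-O9 and O2-C4 are about equally far along at the transition state of the methyl member. Between the members, the calculation gives that the share of its change in bond order that O2-C4 has made at the transition state of the hydroxy member, 50%, is larger than that at the transition state of the methyl member, 41%.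

What remains is the end of the step, the ring product `CC1OC(=N)O1` or `N=C1OC(O)O1`. The calculation finds that the reaction energy in electronic energy between the minima at the two ends of the path at ωB97M-V/def2-TZVP//B3LYP-D3(BJ)/def2-SVP in the gas phase for the hydroxy member, 25.2 kcal/mol, is higher than that for the methyl member, 12.8 kcal/mol.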